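Start with the lactone as drawn, `C[C@H:5]1[CH:8]=[C:9](F)[CH2:3][O:7][C:1]1=O`. It is a six-membered ring. C5 is the one stereocentre and carries a methyl group and a hydrogen. On one side it is joined to the carbonyl carbon C1, and on the other to C8, a ring carbon with one hydrogen. C8 is double-bonded to C9, which bears the fluorine. C9 is joined to the methylene carbon C3, and C3 is joined to the ring oxygen O7, which closes the ring back to C1.

Two bonds must break, C5-C1 and C3-O7. C1 and O7 leave as carbon dioxide, `O=[C:1]=[O:7]`, and O7-C1 rises to a double bond. In the remaining chain, C5-C8 rises to a double bond, C9-C3 rises to a double bond, and C8-C9 drops to a single bond. Both paths start from the same lactone and lose the same carbon dioxide. The difference between them stands in the new C5-C8 double bond. The Z-alkene path gives the diene `[CH2:3]=[C:9](F)/[CH:8]=[CH:5]\C`, with the methyl group and C9 on the same side of that bond. The E-alkene path gives the diene `C=C(F)/C=C/C`, with the two on opposite sides.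

The forecaster reasoned that the two paths would differ only in how the methyl group on C5 turns as the C5-C8 double bond forms. The forecaster reasoned that the methyl group would point inward on the Z-alkene path and would be pushed toward the fluorine and the methylene end on C9. The forecaster argued that this penalty would already be partly felt at the transition state, since the C5-C8 bond would be gaining double-bond character there. The forecaster expected that the methyl group would point outward into open space on the E-alkene path and would carry none of this cost. The forecaster expected that the E-alkene path would have the lower barrier, and it guessed a size for the gap.

What follows is electronic energy at ωB97M-V/def2-TZVP on geometries from B3LYP-D3(BJ)/def2-SVP in the gas phase wherever nothing else is named, with each barrier counted from the reactant at its lowest located minimum. The blind forecast that the E-alkene path would have the lower barrier holds: the barrier in electronic energy above the reactant at its lowest located minimum at ωB97M-V/def2-TZVP//B3LYP-D3(BJ)/def2-SVP in the gas phase on the E-alkene path, 46.8 kcal/mol, is lower than that on the Z-alkene path, 52.8 kcal/mol. On the size of the gap, the blind forecast of 3.0 kcal/mol for the gap by which the E-alkene path would lie below the other, both barriers taken in electronic energy above the reactant at its lowest located minimum at ωB97M-V/def2-TZVP//B3LYP-D3(BJ)/def2-SVP in the gas phase, came out 3.0 kcal/mol too small.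

Set side by side, the barrier in electronic energy above the reactant at its lowest located minimum at ωB97M-V/def2-TZVP//B3LYP-D3(BJ)/def2-SVP in the gas phase of the E-alkene path lies 6.0 kcal/mol below that of the Z-alkene path. The E-alkene path is favoured over the Z-alkene path, of the paths computed.

What do the two transition states look like? By bond order is meant the Wiberg bond order in the IAO basis, at B3LYP-D3(BJ)/def2-SVP. The transition state is central in both paths. Which of the two breaking bonds has gone further by the saddle point? At the Z-alkene transition state, C3-O7 is further along than C5-C1, and C3-O7 is further along than C5-C1 at the E-alkene transition state. How much of its change has each bond made there? The two paths are about the same in the mean share of their change in bond order that the two breaking bonds have made, the share of its change in bond order that C5-C1 has made, the share of its change in bond order that C3-O7 has made and the synchronicity, all at the transition state.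

Now the finished molecules, the two dienes each beside carbon dioxide: the reaction energy in electronic energy between the separate, relaxed molecules of the two sides at ωB97M-V/def2-TZVP//B3LYP-D3(BJ)/def2-SVP in the gas phase on the Z-alkene path, -1.2 kcal/mol, is higher than that on the E-alkene path, -3.9 kcal/mol. One further pair of barriers stands beside the first: the barrier in electronic energy above the reactant at its lowest located minimum at B3LYP-D3(BJ)/def2-SVP in the gas phase on the Z-alkene path, 46.5 kcal/mol, is higher than that on the E-alkene path, 40.9 kcal/mol.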